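Two bonds have to be made in `C=C[N:9]=[N+:3]=[N-:8].COC(OC)[C:1]#[C:7]C>>C=C[n:9]1[n:3][n:8][c:1](C(OC)OC)[c:7]1C`: N9-C7 forms and N8-C1 forms, and as drawn no bond has to be broken. Let's read the two molecules off the board. N9 carries the vinyl group, C7 carries the methyl group and C1 carries the dimethoxymethyl group. N9 is joined to N3 and N3 to N8, C7 is joined to C1, so the two new bonds close a five-membered ring. As drawn, from left to right, this step is a 1,3-dipolar cycloaddition of an azide to an alkyne.

The saddle point and the minima on both sides were optimised at B3LYP-D3(BJ)/def2-SVP, and every other level we write on this board is a single point on those geometries. How high is the barrier for this pair? How far apart do the levels place it? And how large is the reaction energy at each of them? We need a convention for the board: what follows is electronic energy at B3LYP-D3(BJ)/def2-SVP in the gas phase, with each barrier counted from the separated molecules, wherever nothing else is named.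

Let's take the shifts before the barriers themselves, and we begin with the dispersion term. At B3LYP-D3(BJ)/def2-SVP, in electronic energy, the D3(BJ) dispersion term lowers the barrier, counted from the separated molecules, by 6.4 kcal/mol. We keep the structures as they are and write up the next name on our list. In electronic energy in the gas phase, the change from B3LYP-D3(BJ)/def2-SVP to PBE0-D3(BJ)/def2-SVP//B3LYP-D3(BJ)/def2-SVP moves the barrier, counted from the separated molecules, by 0.4 kcal/mol: the two values count as about the same. Then comes another name, on the same structures. In electronic energy in the gas phase, the change from B3LYP-D3(BJ)/def2-SVP to M06-2X/6-311+G(d,p)//B3LYP-D3(BJ)/def2-SVP raises the barrier, counted from the separated molecules, by 6.7 kcal/mol. That leaves the last name on our list. In electronic energy in the gas phase, the change from B3LYP-D3(BJ)/def2-SVP to ωB97X-D/def2-TZVP//B3LYP-D3(BJ)/def2-SVP raises the barrier, counted from the separated molecules, by 8.7 kcal/mol.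

With the shifts on the board, we can write the barriers themselves in the same order, beginning with the level of the geometries. The optimised saddle point comes out with a barrier of 12.3 kcal/mol at B3LYP-D3(BJ)/def2-SVP in the gas phase, in electronic energy, above the separated molecules. The second line on the board holds a barrier of 18.7 kcal/mol at B3LYP/def2-SVP//B3LYP-D3(BJ)/def2-SVP in the gas phase, in electronic energy, above the separated molecules. For the same structures the calculation has a barrier of 12.7 kcal/mol at PBE0-D3(BJ)/def2-SVP//B3LYP-D3(BJ)/def2-SVP in the gas phase, in electronic energy, above the separated molecules. Our fourth line carries a barrier of 19.0 kcal/mol at M06-2X/6-311+G(d,p)//B3LYP-D3(BJ)/def2-SVP in the gas phase, in electronic energy, above the separated molecules. The fifth line carries a barrier of 21.0 kcal/mol at ωB97X-D/def2-TZVP//B3LYP-D3(BJ)/def2-SVP in the gas phase, in electronic energy, above the separated molecules.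

Now the two ends of the step, in the same order of levels. The first line for the two sides holds a reaction energy of -75.1 kcal/mol at B3LYP-D3(BJ)/def2-SVP in the gas phase, in electronic energy, between the separate, relaxed molecules of the two sides. Beside it we write a reaction energy of -68.2 kcal/mol at B3LYP/def2-SVP//B3LYP-D3(BJ)/def2-SVP in the gas phase, in electronic energy, between the separate, relaxed molecules of the two sides. The third line carries a reaction energy of -83.8 kcal/mol at PBE0-D3(BJ)/def2-SVP//B3LYP-D3(BJ)/def2-SVP in the gas phase, in electronic energy, between the separate, relaxed molecules of the two sides. Then we have a reaction energy of -74.3 kcal/mol at M06-2X/6-311+G(d,p)//B3LYP-D3(BJ)/def2-SVP in the gas phase, in electronic energy, between the separate, relaxed molecules of the two sides. The board closes with a reaction energy of -73.7 kcal/mol at ωB97X-D/def2-TZVP//B3LYP-D3(BJ)/def2-SVP in the gas phase, in electronic energy, between the separate, relaxed molecules of the two sides.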